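Which bonds change when difluorocarbene meets a terminal alkyne that carries a trifluoromethoxy group on its side chain, and what barrier belongs to that step?

Two fluorines sit on the reacting carbon of `F[C:1][F:4]`: C1 carries F4 and a second, unlabelled fluorine, and it has no other substituent. The partner `FC(F)(F)OC[C:3]#[CH:8]` is a terminal alkyne. Its end carbon C8 carries one hydrogen. Its inner carbon C3 carries a methylene group, and that methylene group is joined to the oxygen of the trifluoromethoxy group. The oxygen is thus separated from C3 by the methylene carbon, and no heteroatom is bonded directly to C3 or C8. Neither reactant has a formal charge as drawn.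

The reaction as drawn is `F[C:1][F:4].FC(F)(F)OC[C:3]#[CH:8]>>FC(F)(F)OC[C:3]1=[CH:8][C@:1]1(F)[F:4]`. The step drawn here, read from left to right, is an addition of a singlet carbene to an alkyne (a cyclopropene forms).

Two bonds form in the same step, C1-C8 and C1-C3, and each joins the carbene carbon to one end of the alkyne. The two new bonds therefore end on unlike carbons: C3 holds the side chain and C8 holds the hydrogen. C8-C3, a triple bond in the alkyne, drops to a double bond. No bond breaks as drawn, and every atom of the two reactants appears in the one product. The methylene group, the oxygen and the trifluoromethyl group stand outside the bonds that change.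

What is new in `FC(F)(F)OC[C:3]1=[CH:8][C:1]1(F)[F:4]` is a three-membered carbon ring of C1, C3 and C8, with the double bond inside the ring. C1 now bears two ring bonds and two fluorines.

Both barriers are electronic energies in the gas phase, counted from the separated molecules, on geometries from B3LYP-D3(BJ)/def2-SVP. This step's barrier is 3.0 kcal/mol at B3LYP-D3(BJ)/def2-SVP and 11.1 kcal/mol at ωB97M-V/def2-TZVP: it moves by +8.1 kcal/mol. In its class, 46 steps computed alike, the same change comes to +6.7 kcal/mol in the median and to between +5.7 kcal/mol and +7.3 kcal/mol in eight of ten: this step lies over the upper end of that span. For a next step of this class computed alike: add the class's median to the barrier at B3LYP-D3(BJ)/def2-SVP and allow for 1.0 kcal/mol: in eight of ten or more of these steps the sum lay that near the barrier at ωB97M-V/def2-TZVP. This step's own sum, 9.7 kcal/mol, misses its barrier at ωB97M-V/def2-TZVP by 1.4 kcal/mol: more than the allowance; with nothing added the two barriers lie 8.1 kcal/mol apart; this step is itself among the 46 steps counted.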